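`CC(C)(C)[N+:8](=[CH2:2])[O-:9].N#CC[C:7]#[CH:4]`

The ring of atoms in which the bonds change has five members, C2, N8, O9, C4 and C7, in this reaction: `CC(C)(C)[N+:8](=[CH2:2])[O-:9].N#CC[C:7]#[CH:4]>>CC(C)(C)[N:8]1[CH2:2][C:7](CC#N)=[CH:4][O:9]1`. Three of these atoms belong to the first molecule, a nitrone. Its carbon C2 is a methylene end, doubly bonded to N8; N8 carries a positive formal charge and a tert-butyl group, and the singly bonded O9 carries a negative formal charge. The other two atoms belong to a terminal alkyne, in which C7 and C4 share a triple bond. C4 bears one hydrogen. C7 bears a methylene group, and that methylene carries a cyano group. Two bonds form between the molecules: C2-C7 joins the methylene end of the nitrone to the substituted alkyne carbon, and O9-C4 joins the oxygen to the terminal alkyne carbon. C2-N8 drops to a single bond, and C7-C4 drops to a double bond. The product has one new ring, with no formal charge on N8 or O9; C2 stands in it as a methylene, and C4 as a carbon bearing oxygen and hydrogen.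

We have computed 39 reactions of this reaction's class ourselves and counted them into a card (a summary in numbers, counted over reactions of one class); as drawn, each of them is a 1,3-dipolar cycloaddition of a nitrone to an alkyne; these reactions all pair a nitrone with a terminal alkyne; where a reaction has more than one path, the card counts the one that bonds the substituted carbon of the alkyne to the carbon end of the dipole. A barrier counts from the separated molecules; all energies are electronic, at ωB97M-V/def2-TZVP//B3LYP-D3(BJ)/def2-SVP in the gas phase. Half of the card's barriers lie under 11.8 kcal/mol, half over it; the middle eight tenths reach from 9.1 kcal/mol to 13.7 kcal/mol. For a member left out, the estimate by the others' median lies 1.8 kcal/mol from its calculated barrier on the mean; it comes within two kcal/mol for 62% of the members. The other members' median gives this reaction 11.8 kcal/mol. For this reaction the calculation gives a barrier of 10.6 kcal/mol. Held against the range that eight in ten of the card's barriers fill, this barrier lies inside it. The estimate stands 1.2 kcal/mol too high, which is smaller than the 1.8 kcal/mol that the card errs by on the mean. At the saddle point, C2-C7: between 2.16 Å and 2.26 Å in eight of ten of the card's reactions, 2.23 Å by the card's estimate, 2.17 Å in the calculation; O9-C4: between 1.98 Å and 2.12 Å in eight of ten of the card's reactions, 2.08 Å by the card's estimate, 2.07 Å in the calculation.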